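What the forecaster saw first was this reaction: `c1cccc(-c2cc(Cl)[c:2]([cH:4][cH:1]2)OCc2ccccc2)c1-c1oc2ccccc2n1.[CH3:8]>>ClC1C=C([CH:1][C@@H:4]([C:2]=1OCc1ccccc1)[CH3:8])c1ccccc1-c1nc2ccccc2o1`. The forecaster thought the new sigma bond should pay for the aromatic stabilization that the ring gives up. The change drawn is an addition of a small carbon radical to a carbon of a six-membered aromatic ring.

The substrate is a biaryl. The ring that takes the methyl group carries a benzyloxy group on C2, a chlorine on the ring carbon next to C2, and an aryl group that bears a benzoxazole ring. C4 carries one hydrogen, and its ring neighbours are C1 and C2. C8 is the methyl carbon. In the product drawn, C4 bears the methyl group and one hydrogen, and C1 is the radical carbon.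

The forecaster expected the step to release energy. It reasoned that the transition state should therefore be early, with a long forming bond. The forecaster pictured the unpaired electron of the adduct spread over C1, C2 and the ring carbon para to C4. The oxygen on C2 should then offer some stabilization through its lone pair. The carbons bearing chlorine and the aryl group would sit at nodal positions of that system, so the biaryl unit should add little. The forecaster assumed that polar effects would be small. It expected the barrier to stay near that for methyl addition to plain benzene. That barrier might come slightly under the benzene case because of the oxygen and the dispersion attraction of so large a substrate. The forming bond should have a length typical of an early radical addition to an arene.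

Now to the calculation. Energies and structures are those of a neural network potential named OrbMol v2. The zero is the separated molecules, in gas-phase electronic energy.

The addition faces a 6.6 kcal/mol barrier. The blind guess of 8.0 kcal/mol for the barrier was 1.4 kcal/mol too high. For the step as a whole, the computation shows a -18.2 kcal/mol reaction energy, between the separated, relaxed molecules of the two sides. The path was traced from one initial conformer.

Geometry comes next, beginning with the two ring bonds at C4. The optimised reactant has a C1-C4 separation of 1.39 Å at the reactant end of the path and C4-C2 measuring 1.39 Å at the reactant end. Next come C1-C4 measuring 1.41 Å at the saddle point and C4-C2 measuring 1.42 Å at the saddle. Then come C1-C4 measuring 1.50 Å in the path's last minimum and C4-C2 measuring 1.50 Å in the path's last minimum.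

That leaves the bond to the methyl carbon. The adduct has C4-C8 of length 1.55 Å at the product end. The computed structure of the saddle point has a C4-C8 distance of 2.18 Å in the transition state. The forecast of 2.29 Å for C4-C8 ended up 0.11 Å too long. The potential stands in for ωB97M-V in def2-TZVPD. To agree with DFT on like steps, the energy of the separated reactants was raised by four tenths of a kcal/mol.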